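`C[CH:3]1[NH:4][C:2](O)(O)[CH2:8]1`

The bonds that have to change, C2-C8, C3-N4, C3-C8 and C2-N4, are all labelled in `C[CH:3]1[NH:4][C:2](O)(O)[CH2:8]1>>O[C:2](O)=[NH:4].C[CH:3]=[CH2:8]`. In this step, as in every member of its class, a carbon-carbon bond breaks, a carbon-nitrogen bond breaks, a carbon-carbon single bond becomes a double bond and a carbon-nitrogen single bond becomes a double bond; the members are steps that start from one molecule, all from two public data sets and recomputed here. The class takes in which changing bonds share an atom and leaves out all else in a structure; in size the members go up to 9 non-hydrogen atoms. The reactant is a saturated four-membered ring of three carbons and one nitrogen, and the ring runs C3, N4, C2, C8 and back to C3. C2 stands between N4 and C8 and carries two hydroxyl groups, which are the only oxygens in the molecule. C3 stands between N4 and C8 as well and carries a methyl group and a hydrogen. N4 is a secondary amine nitrogen with one hydrogen, and C8 is a methylene carbon. C2-C8 and C3-N4 lie opposite each other in the ring and share no atom. C2-C8 breaks and C3-N4 breaks, which divides the ring into two fragments of two ring atoms each: C2 with N4, and C3 with C8. C3-C8 rises to a double bond, the one of propene, with the methyl group on C3 and the methylene end at C8. C2-N4 rises to a double bond in the other product, where C2 bears two hydroxyl groups beside it and N4 one hydrogen. In this class one molecule passes through the saddle point; its barriers here are measured from the minimum at the reactant end of the path, at B3LYP-D3(BJ)/def2-SVP, gas phase, on that level's own geometries and harmonic frequencies. At absolute zero the vibrations still hold energy, the zero-point energy; its change up to the saddle point corrects the electronic barrier. This step has an electronic barrier of 63.2 kcal/mol; with zero-point energy it stands at 59.8 kcal/mol: a correction of -3.4 kcal/mol. The class is counted over 77 steps: their median correction is -3.1 kcal/mol, and four in five of them fall between -3.9 kcal/mol and -1.9 kcal/mol; the step told here lies inside that range. An estimate for a further step of the class: its electronic barrier with 3.1 kcal/mol taken off, give or take 1.2 kcal/mol; at least four counted steps in five bear that out. The rule's answer for this step is 60.1 kcal/mol, the calculated barrier 59.8 kcal/mol; they part by 0.3 kcal/mol: inside the margin.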